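The groups on the reacting atoms can be read straight off the drawing of the step: `C=[C:1]1[O:2][C:8](=O)[C@@:6]1(C)C(=O)C(F)(F)F>>C=[C:1]=[O:2].C[C:6](C(=O)C(F)(F)F)=[C:8]=O`.

As drawn, from left to right, this step is a [2+2] cycloreversion of a 4-alkylidene beta-lactone to two ketenes.

On the left stands one molecule, the lactone `C=[C:1]1[O:2][C:8](=O)[C@@:6]1(C)C(=O)C(F)(F)F`, with a ring of four atoms. On the right stand two: the parent ketene `C=[C:1]=[O:2]` and the substituted ketene `C[C:6](=[C:8]=O)C(=O)C(F)(F)F`. In the ring, O2 links C1 to the lactone carbonyl carbon C8, and C6 joins C8 to C1. C1 carries the exocyclic methylene group, and C8 carries the carbonyl oxygen of the lactone. C6 is a quaternary stereocentre that bears a methyl group and a trifluoroacetyl group, whose ketone carbonyl stands outside the ring and whose far end is a trifluoromethyl group.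

Two bonds break: C6-C1 and C8-O2. The product side shows no bond between a new pair of atoms. C6-C8 rises to a double bond, and O2-C1 rises to a double bond. C1, O2 and the methylene carbon make up the parent ketene. C6, C8 and the oxygen on C8 make up the ketene unit of the substituted one. The stereocentre at C6 is gone on the right, where C6 is one end of a carbon-carbon double bond.

The geometries, the harmonic frequencies and the energies all come from one level, B3LYP-D3(BJ)/def2-SVP in the gas phase; a reaction energy here is the product side's energy less the reactant side's, taken between the separate, relaxed molecules of the two sides; the class is one in which one molecule becomes two; each species counts as an ideal gas at 1 atm, 298.15 K.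

For this step the calculation gives a reaction energy of 16.9 kcal/mol in electronic energy and of -1.0 kcal/mol in free energy: its correction is -17.9 kcal/mol.

The entropy term alone comes to -14.9 kcal/mol: two molecules move and turn freely where one did, and what was vibration is now free motion; the rest of the correction, -3.0 kcal/mol, is zero-point energy and thermal enthalpy.

Whatever the class, over 8,144 computed steps in which one molecule becomes two, the largest with 24 non-hydrogen atoms, the corrections centre on a median of -15.1 kcal/mol, with four in five between -17.1 kcal/mol and -13.3 kcal/mol; where no class is known, take 15.1 kcal/mol off the electronic reaction energy and keep a margin of 2.0 kcal/mol. The margin is too narrow for some kinds of splitting, though, which take off about 18 kcal/mol.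

Counting this class alone, 54 steps give a median correction of -17.2 kcal/mol, four in five between -17.7 kcal/mol and -16.9 kcal/mol; this step's own correction lies under that range.

Knowing the class sharpens the estimate: take 17.2 kcal/mol off the electronic reaction energy of a further step to reach the one in free energy, margin 0.5 kcal/mol, as far as that range reaches from the median; such a margin covers the correction alone and says nothing of how accurate either reaction energy is.

For this step the coarser estimate is 1.8 kcal/mol, the computed value -1.0 kcal/mol: 2.8 kcal/mol away, outside the coarser rule's margin of 2.0 kcal/mol.

With the class's median instead, 16.9 kcal/mol less 17.2 kcal/mol makes -0.3 kcal/mol, 0.7 kcal/mol away from the computed -1.0 kcal/mol, outside the class's margin of 0.5 kcal/mol; the nearer estimate is the class's.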